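`COC/[C:8]([CH:4]=[CH2:2])=[CH:5]/[CH:6]=[CH:10]\[CH3:3]`

Where does the hydrogen on the methyl carbon C3 land: on C2 at the far end of the chain, or on C8 in the middle of it?

Start from the one molecule both paths share, `COC/[C:8]([CH:4]=[CH2:2])=[CH:5]/[CH:6]=[CH:10]\[CH3:3]`. Reading along the chain, the carbons run C2, C4, C8, C5, C6, C10, with three drawn double bonds: C4-C2, C5-C8 and C10-C6. C3 is the methyl carbon on C10, and H3 is the hydrogen on it that moves. C8 also carries the methoxymethyl group.

Branch one is the one-seven hydrogen shift, drawn as `COC/[C:8]([CH:4]=[CH2:2])=[CH:5]/[CH:6]=[CH:10]\[CH3:3]>>COC[C:8](=[CH:4]/[CH3:2])/[CH:5]=[CH:6]\[CH:10]=[CH2:3]`. H3-C3 breaks and H3-C2 forms. Along the chain, C3-C10 rises to a double bond, C10-C6 drops to a single bond, C6-C5 rises to a double bond, C5-C8 drops to a single bond, C8-C4 rises to a double bond and C4-C2 drops to a single bond. C2 ends up as a methyl carbon.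

Branch two is the one-five hydrogen shift, drawn as `C=C/[C:8](COC)=[CH:5]\[CH:6]=[CH:10]/[CH3:3]>>C=C[C@H:8](COC)/[CH:5]=[CH:6]\[CH:10]=[CH2:3]`. H3-C3 breaks here too, and H3-C8 forms. C3-C10 rises to a double bond, C10-C6 drops to a single bond, C6-C5 rises to a double bond and C5-C8 drops to a single bond. The vinyl group on C8 stays as drawn, and C8 carries four different groups in the product.

Both branches break one and the same bond; they part at the carbon that takes up H3. Open points for these notes: how far has the new bond to H3 come at each transition state, how high is each barrier, and what differs between the two saddle points?

Bookkeeping for what comes next: bond orders are Wiberg bond orders in the IAO basis and charges are IAO charges, at B3LYP-D3(BJ)/def2-SVP.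

Take the one-seven shift. H3-C2 has made 48% of its change in bond order at the transition state of the one-seven hydrogen shift to EZ-alkenes path, and at the transition state of the one-seven hydrogen shift to EZ-alkenes path, H3-C3 and H3-C2 are about equally far along.

Now the one-five shift. H3-C8 has made 47% of its change in bond order at the transition state of the one-five hydrogen shift to Z-alkene path, and H3-C3 and H3-C8 are about equally far along at the transition state of the one-five hydrogen shift to Z-alkene path.

Across the pair, the transition state is central in both paths.

On to the heights of the two saddle points. Convention for everything below: unless the sentence names something else, read every energy as electronic energy at ωB97M-V/def2-TZVP on geometries from B3LYP-D3(BJ)/def2-SVP in the gas phase and every barrier as measured from the reactant at its lowest located minimum.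

Setting the two branches side by side, going from the one-five hydrogen shift to Z-alkene path to the one-seven hydrogen shift to EZ-alkenes path lowers the barrier in electronic energy above the reactant at its lowest located minimum at ωB97M-V/def2-TZVP//B3LYP-D3(BJ)/def2-SVP in the gas phase by 14.0 kcal/mol, from 42.6 kcal/mol to 28.6 kcal/mol.

For the fork itself, the one-seven hydrogen shift to EZ-alkenes path is favoured over the one-five hydrogen shift to Z-alkene path, of the paths computed.

And the two products? The reaction energy in electronic energy between the reactant and the product, each at its lowest located minimum at ωB97M-V/def2-TZVP//B3LYP-D3(BJ)/def2-SVP in the gas phase on the one-five hydrogen shift to Z-alkene path, 6.0 kcal/mol, is higher than that on the one-seven hydrogen shift to EZ-alkenes path, 2.5 kcal/mol.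

Next, the saddle points themselves. For the carbon that gives up the hydrogen, the two paths are about the same in the share of its change in bond order that H3-C3 has made and the charge on C3, all at the transition state.

Now the moving hydrogen: the charge on H3 at the transition state of the one-seven hydrogen shift to EZ-alkenes path, 0.16 e, is more positive than that at the transition state of the one-five hydrogen shift to Z-alkene path, 0.13 e.

The carbon taking it up on the one-seven branch carries -0.33 e on C2 at the transition state of the one-seven hydrogen shift to EZ-alkenes path. The carbon taking it up on the one-five branch carries -0.08 e on C8 at the transition state of the one-five hydrogen shift to Z-alkene path.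

Keep one further pair of barriers beside the gap noted above: the barrier in electronic energy above the reactant at its lowest located minimum at B3LYP-D3(BJ)/def2-SVP in the gas phase on the one-five hydrogen shift to Z-alkene path, 41.2 kcal/mol, is higher than that on the one-seven hydrogen shift to EZ-alkenes path, 22.8 kcal/mol.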